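`Cl[C:1]#[N+:2][O-:4].CC(=O)[C:10]1=[CH:3]C(=O)C=CC1=O`
`Cl[C:1]#[N+:2][O-:4].CC(=O)C1=CC(=O)[CH:8]=[CH:6]C1=O`

All four paths start from the same two molecules, `Cl[C:1]#[N+:2][O-:4]` and `CC(=O)C1=CC(=O)C=CC1=O`. The open-chain partner brings a carbon end, C1, bearing the chlorine, and an oxygen end, O4, with N2 between them. The six-membered ring of the other partner holds two carbon-carbon double bonds. One joins C10, which bears the acetyl group, to C3, which bears a hydrogen. The other joins C6 to C8, and each of these bears a hydrogen. One ring carbonyl carbon separates C6 from C10, and the other separates C8 from C3.

The paths differ in which double bond is attacked and in which way round the three-atom unit adds. On path 2, C1-C3 and O4-C10 form, as in `Cl[C:1]#[N+:2][O-:4].CC(=O)[C:10]1=[CH:3]C(=O)C=CC1=O>>CC(=O)[C@@:10]12C(=O)C=CC(=O)[C@@H:3]1[C:1](Cl)=[N:2][O:4]2`. Path 1 uses the same double bond the other way round: C1-C10 and O4-C3 form, as in `Cl[C:1]#[N+:2][O-:4].CC(=O)[C:10]1=[CH:3]C(=O)C=CC1=O>>CC(=O)[C@@:10]12C(=O)C=CC(=O)[C@@H:3]1[O:4][N:2]=[C:1]2Cl`. On path 4, C1-C6 and O4-C8 form; on path 3, C1-C8 and O4-C6 form. Each path makes two new bonds, and its reacting atoms form a ring of five atoms at the transition state. On paths 2 and 1, C3-C10 drops to a single bond; on paths 4 and 3, C6-C8 drops to a single bond; on every path, C1-N2 drops from a triple to a double bond. How far has each new bond come at its transition state? How high is each barrier, and which of the four has the lowest?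

Take the new bonds in turn, with one convention in place: the charges are IAO charges and the bond orders are of Wiberg's kind, in the IAO basis, at B3LYP-D3(BJ)/def2-SVP. At the double bond that carries the acetyl group, C1-C3 has covered 27% of the way to its product bond order at the transition state of path 2, and O4-C10 has covered 17% of the way to its product bond order. The other double bond comes next: C1-C6 has covered 27% of the way to its product bond order at the transition state of path 4, and O4-C8 has covered 21% of the way to its product bond order. With the ends of the partner reversed on that double bond, C1-C8 has covered 27% of the way to its product bond order at the transition state of path 3, and O4-C6 has covered 21% of the way to its product bond order. Back at the acetyl-bearing carbon, C1-C10 has covered 24% of the way to its product bond order at the transition state of path 1, and O4-C3 has covered 26% of the way to its product bond order. Where do these saddle points stand along their paths? The transition state is early in all four paths.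

Now the heights. Barriers are counted from the separated molecules; unless something else is named they are given in electronic energy, in the gas phase, at ωB97M-V/def2-TZVP//B3LYP-D3(BJ)/def2-SVP. Path 2 has a barrier of 2.2 kcal/mol in electronic energy above the separated molecules at ωB97M-V/def2-TZVP//B3LYP-D3(BJ)/def2-SVP in the gas phase on path 2. Path 4 has a barrier of 5.7 kcal/mol in electronic energy above the separated molecules at ωB97M-V/def2-TZVP//B3LYP-D3(BJ)/def2-SVP in the gas phase on path 4. Path 3 shows a barrier of 5.1 kcal/mol in electronic energy above the separated molecules at ωB97M-V/def2-TZVP//B3LYP-D3(BJ)/def2-SVP in the gas phase on path 3. Path 1 shows a barrier of 4.6 kcal/mol in electronic energy above the separated molecules at ωB97M-V/def2-TZVP//B3LYP-D3(BJ)/def2-SVP in the gas phase on path 1.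

The lowest barrier in electronic energy above the separated molecules at ωB97M-V/def2-TZVP//B3LYP-D3(BJ)/def2-SVP in the gas phase in the series is 2.2 kcal/mol, on path 2. Path 2 is favoured over path 1, of the paths computed: from path 2 to path 1 the barrier in electronic energy above the separated molecules at ωB97M-V/def2-TZVP//B3LYP-D3(BJ)/def2-SVP in the gas phase goes up by 2.4 kcal/mol, from 2.2 kcal/mol to 4.6 kcal/mol. Setting the two ends of the comparison on the other double bond beside it, from path 2 to path 4 the barrier in electronic energy above the separated molecules at ωB97M-V/def2-TZVP//B3LYP-D3(BJ)/def2-SVP in the gas phase goes up by 3.5 kcal/mol, from 2.2 kcal/mol to 5.7 kcal/mol. The four barriers span a range of 3.5 kcal/mol between the lowest and the highest value of the barrier in electronic energy above the separated molecules at ωB97M-V/def2-TZVP//B3LYP-D3(BJ)/def2-SVP in the gas phase in the series.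

What separates the two paths on the acetyl-bearing double bond at their saddle points? One question concerns the balance of the new bonds: at the transition state of path 1, O4-C3 and C1-C10 are about equally far along. Another concerns the charges on the atoms that are joining. The calculation has -0.28 e on O4 at the transition state of path 2, -0.15 e on C3 and -0.07 e on C10. Beside these stand -0.26 e on O4 at the transition state of path 1, -0.11 e on C10 and -0.10 e on C3.

Each path ends in its own product. Path 2 leads to `CC(=O)[C@]12ON=C(Cl)[C@H]1C(=O)C=CC2=O` and comes to a reaction energy of -53.7 kcal/mol in electronic energy between the separate, relaxed molecules of the two sides at ωB97M-V/def2-TZVP//B3LYP-D3(BJ)/def2-SVP in the gas phase on path 2. Path 4 leads to `CC(=O)C1=CC(=O)[C@@H]2ON=C(Cl)[C@@H]2C1=O` and comes to a reaction energy of -51.1 kcal/mol in electronic energy between the separate, relaxed molecules of the two sides at ωB97M-V/def2-TZVP//B3LYP-D3(BJ)/def2-SVP in the gas phase on path 4. Path 3 leads to `CC(=O)C1=CC(=O)[C@H]2C(Cl)=NO[C@H]2C1=O` and comes to a reaction energy of -51.4 kcal/mol in electronic energy between the separate, relaxed molecules of the two sides at ωB97M-V/def2-TZVP//B3LYP-D3(BJ)/def2-SVP in the gas phase on path 3. Path 1 leads to `CC(=O)[C@@]12C(=O)C=CC(=O)[C@@H]1ON=C2Cl` and comes to a reaction energy of -50.3 kcal/mol in electronic energy between the separate, relaxed molecules of the two sides at ωB97M-V/def2-TZVP//B3LYP-D3(BJ)/def2-SVP in the gas phase on path 1.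

For comparison, path 2 also has a barrier of -3.1 kcal/mol in electronic energy above the separated molecules at B3LYP-D3(BJ)/def2-SVP in the gas phase on path 2. Path 1 also has a barrier of -0.3 kcal/mol in electronic energy above the separated molecules at B3LYP-D3(BJ)/def2-SVP in the gas phase on path 1.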